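`CC(C)/[CH:5]=[S+:8]/[O-:9].C[C:2](c1ccco1)=[CH2:1]>>CC(C)[C@@H:5]1[S:8][O:9][C@@:2](C)(c2ccco2)[CH2:1]1`

`CC(C)/[CH:5]=[S+:8]/[O-:9].CC[C:2](C)=[CH2:1]>>CC[C@@:2]1(C)[O:9][S:8][C@H:5](C(C)C)[CH2:1]1`

The pair shown is made of two reactions of a single class: from left to right as drawn, a 1,3-dipolar cycloaddition of a sulfine (a thiocarbonyl oxide) to an alkene each time.

Both members share the sulfine on the left-hand side: C5 carries an isopropyl group and a hydrogen and is doubly bonded to S8, and S8 carries O9, with a positive formal charge on S8 and a negative one on O9. Both also share the frame of the alkene: a terminal methylene carbon, C1, doubly bonded to C2, and a methyl group on C2. The right-hand side of each reaction is one molecule, with a five-membered ring that runs C1, C2, O9, S8, C5 and back to C1, and with no formal charges. Two bonds form, C5-C1 and O9-C2. C5-S8 drops to a single bond, and C1-C2 drops to a single bond. The one group that is changed stands on C2: the 2-furyl member carries a 2-furyl group there, the ethyl member an ethyl group. On the left-hand side this group sits on the alkene carbon C2; on the right-hand side it sits on the ring carbon C2, which is now bonded to O9. In each member it stands directly on an atom whose bonds change.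

The level B3LYP-D3(BJ)/def2-SVP and the gas phase are common to the four reaction energies; a difference of 1.0 kcal/mol or less is too close to call; above that, the lower reaction energy is the more negative or less positive one; structures are not part of the comparison: reactants and products are those of B3LYP-D3(BJ)/def2-SVP, and so are the harmonic frequencies; both reaction energies are defined alike: the difference between the separate, relaxed molecules of the two sides, with the left-hand side subtracted; each free energy is that of ideal gases at 1 atm and 298.15 K; where two molecules become one, the free motion of two is traded for vibration in one, and the entropy so lost puts the reaction energy in free energy above the electronic one.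

Taken in electronic energy, the reaction energy is -42.1 kcal/mol in the 2-furyl member's case and -47.0 kcal/mol in the ethyl member's; the two differ by 4.9 kcal/mol, with the ethyl member the lower.

In free energy the 2-furyl member shows a reaction energy of -24.3 kcal/mol, the ethyl member one of -28.5 kcal/mol; the difference comes to 4.2 kcal/mol, and the lower value belongs to the ethyl member.

Run the ethyl member's reaction forwards and the 2-furyl member's backwards, on paper: the energy of that exchange is the ethyl member's reaction energy less the 2-furyl member's.

The step from electronic energy to free energy changes the reaction energy of the 2-furyl member by +17.8 kcal/mol and that of the ethyl member by +18.5 kcal/mol; that takes the difference from -4.9 kcal/mol to -4.2 kcal/mol: a change of 0.7 kcal/mol.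

Within the class (480 counted pairs from 376 reactions), one reaction energy shifts by 18.6 kcal/mol and a pair's difference by 0.5 kcal/mol (median sizes); in eight pairs out of ten the difference changes by 1.0 kcal/mol at most; of 374 pairs with a lower member in electronic energy, that member is still the lower in free energy in 337, the other one in none, and the call is too close in 37; that count includes this pair.

In the case of one more pair from this class, the difference in free energy can be put equal to the one in electronic energy, a rule that is off by 1.0 kcal/mol or less eight times out of ten; in 337 of the 374 ranked pairs the lower member stays the same; for a single reaction energy the median shift is 18.6 kcal/mol, two times the difference's 0.5 kcal/mol or more; whether the harmonic treatment is right in itself, these counts do not say.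

In this pair the difference changes by 0.7 kcal/mol, within the rule's 1.0 kcal/mol; the ethyl member stays the lower member, in electronic energy and in free energy.

How often such an estimate holds was counted on some computed cases of the class; for further cases it may hold less often.

Oxidised sulfur needs a larger basis than def2-SVP. With the geometries unchanged, a better level, ωB97M-V/def2-TZVP, gives electronic reaction energies of -35.2 kcal/mol for the 2-furyl member and -38.7 kcal/mol for the ethyl member.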